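`C[C@H:1]1O[C@H:2]1[C@@:6](C)(N)[OH:3]`

Ring of four reacting atoms at the saddle point: C1, C2, O3 and C6. The step as drawn, one molecule on each side: `C[C@H:1]1O[C@H:2]1[C@@:6](C)(N)[OH:3]>>C[C@H:1]1O[C@@H:2]([OH:3])[C@:6]1(C)N`. The steps of one class all share one pattern of changing bonds between the same elements; in this step a carbon-carbon bond forms, a carbon-oxygen bond forms, a carbon-carbon bond breaks and a carbon-oxygen bond breaks; the members are steps that start from one molecule, taken from two public data sets and computed anew. The class takes in which changing bonds share an atom and leaves out all else in a structure; in size the members go up to 10 non-hydrogen atoms.

The reactant is an epoxide with a substituted side chain. Its three-membered ring holds C1, C2 and an unlabelled oxygen. C1 bears a methyl group and one hydrogen. C2 bears one hydrogen and, outside the ring, C6. C6 has four neighbours: C2, a methyl group, an amino group and the hydroxyl oxygen O3, which puts a nitrogen and an oxygen on one carbon. C2-C1 breaks, and the epoxide ring opens between its two carbons. C6-O3 breaks, and the hydroxyl group is lost from C6. C6-C1 forms, and C2-O3 forms: C2 and C6 each exchange one partner for the other's. The product is an oxetane, and its four-membered ring of C1, the oxygen, C2 and C6 is new. C2 now bears the ring oxygen and the hydroxyl group on one carbon, a hemiacetal centre, and C6 now bears its methyl and amino groups between C1 and C2.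

The two barriers are taken from the minimum at the reactant end of the path; one level serves throughout, B3LYP-D3(BJ)/def2-SVP in the gas phase, for geometries and harmonic frequencies too; in this class one molecule passes through the saddle point. No vibration is ever at rest; what all of them keep at absolute zero is the zero-point energy, and its change enters the barrier. The electronic barrier of this step, 77.8 kcal/mol, becomes 74.0 kcal/mol with zero-point energy: the correction amounts to -3.8 kcal/mol. The class is counted over 92 steps: their median correction is -4.3 kcal/mol, and four in five of them fall between -5.2 kcal/mol and -3.1 kcal/mol; the step told here lies inside that range. An estimate for a further step of the class: its electronic barrier with 4.3 kcal/mol taken off, give or take 1.2 kcal/mol; at least four counted steps in five bear that out. 77.8 kcal/mol less 4.3 kcal/mol leaves 73.5 kcal/mol; computed: 74.0 kcal/mol; the gap, 0.5 kcal/mol, lies inside the margin.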